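`C=C[C:9]#[N+:6][O-:2].O=[N+]([O-])/[CH:5]=[CH:7]/C(F)(F)F>>C=C[C:9]1=[N:6][O:2][C@@H:7](C(F)(F)F)[C@@H:5]1[N+](=O)[O-]`

`C=C[C:9]#[N+:6][O-:2].CC(C)/[CH:7]=[CH:5]/[N+](=O)[O-]>>C=C[C:9]1=[N:6][O:2][C@H:7](C(C)C)[C@H:5]1[N+](=O)[O-]`

Each of the two reactions drawn here, read from left to right, is a 1,3-dipolar cycloaddition of a nitrile oxide to an alkene.

One group separates the two reactions: C7 of the alkene carries a trifluoromethyl group in the trifluoromethyl member and an isopropyl group in the isopropyl member. The remainder is common to both. The dipole is a nitrile oxide with the chain C9, N6, O2, a formal positive charge on N6, a formal negative charge on O2 and a vinyl group on C9. The alkene partner has a nitro group on C5, and its two substituents are drawn trans across C5-C7. Two bonds form in each reaction: C9-C5 joins the carbon end of the dipole to the carbon bearing the nitro group, and O2-C7 joins the oxygen end to the carbon bearing the changed group. As drawn, no bond breaks. C5-C7 drops to a single bond, and C9-N6 is drawn triple in the dipole and double in the product. The changed group stands directly on a reacting atom, C7, which takes up the new bond to O2. Each product is an isoxazoline, a five-membered ring running O2, N6, C9, C5, C7, with the vinyl group untouched on C9.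

Electronic energy and the level B3LYP-D3(BJ)/def2-SVP apply to every barrier here; a barrier means, for both members, the height above the separated molecules; both media use one set of geometries, optimised in the gas phase; a gap is called only where it is larger than 1.0 kcal/mol.

The trifluoromethyl member's barrier stands at 4.1 kcal/mol and the isopropyl member's at 6.5 kcal/mol in the gas phase; between the two lies a gap of 2.4 kcal/mol, the trifluoromethyl member being the lower.

In a conductor-like polarizable continuum model of acetonitrile the barrier is 6.3 kcal/mol for the trifluoromethyl member and 9.3 kcal/mol for the isopropyl member: the two lie 3.0 kcal/mol apart, and the trifluoromethyl member has the lower barrier.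

The change from the gas phase to the conductor-like model of acetonitrile moves the trifluoromethyl member's barrier by +2.2 kcal/mol and the isopropyl member's by +2.8 kcal/mol; the gap between the two, counted as the isopropyl member's barrier less the trifluoromethyl member's, changes from +2.4 kcal/mol to +3.0 kcal/mol, by 0.6 kcal/mol.

With 781 pairs of 884 reactions of this class counted, a barrier's move has a median size of 1.6 kcal/mol, a gap's move one of 0.3 kcal/mol, and eight of ten gaps move by no more than 0.7 kcal/mol; 445 of the pairs have a gap that is called in the gas phase: in the conductor-like model of acetonitrile the order is kept in 388 of these, turned round in 1 and too close to call in 56; this pair is among those counted.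

Where a further pair of the class comes in, carry the gap over from the gas phase to the conductor-like model of acetonitrile unchanged and allow 0.7 kcal/mol, which covers eight cases of ten; the barriers themselves move at least twice as far: 1.6 kcal/mol in the median against 0.3 kcal/mol; none of these numbers says how accurate the continuum model is.

Here the gap moves by 0.6 kcal/mol, which is within the allowance of 0.7 kcal/mol; the pair's order holds: the trifluoromethyl member has the lower barrier in the gas phase and in the conductor-like model of acetonitrile.

How often such an estimate holds was counted on some computed cases of the class; for further cases it may hold less often.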